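In the cyclobutanone `N#Cc1cccc([C@@H:3]2[CH2:6][C:4](=O)[CH2:2]2)c1`, the carbonyl group sits at C4, flanked by the two ring methylene groups C2 and C6. C3, the ring atom bonded to both methylene carbons, bears one hydrogen and a benzene ring, and that benzene ring carries a cyano group meta to C3. The reaction as drawn is `N#Cc1cccc([C@@H:3]2[CH2:6][C:4](=O)[CH2:2]2)c1>>N#Cc1cccc([CH:3]=[CH2:2])c1.O=[C:4]=[CH2:6]`. The step drawn here, read from left to right, is a [2+2] cycloreversion of a cyclobutanone to a ketene and an alkene. Two ring bonds break, C6-C3 and C2-C4, and they share no atom. The four ring atoms separate into two pairs, C6 with C4 and C3 with C2. C6-C4 rises to a double bond, and C3-C2 rises to a double bond. The ketene `[CH2:6]=[C:4]=O` has C4 doubly bonded to both the oxygen and C6, and C6 bears two hydrogens. The alkene `[CH2:2]=[CH:3]c1cccc(C#N)c1` has C3 bearing one hydrogen and the cyano-substituted benzene ring, with C2 as its terminal methylene group. Electronic energies in the gas phase, barriers from the reactant at its lowest located minimum; both levels on geometries from B3LYP-D3(BJ)/def2-SVP. At B3LYP/def2-SVP this step's barrier is 41.7 kcal/mol, at B3LYP-D3(BJ)/def2-SVP 40.8 kcal/mol: a move by -0.9 kcal/mol. Eight of ten of the 44 steps of its class computed alike show a move between -1.3 kcal/mol and -0.3 kcal/mol, with a median of -0.8 kcal/mol: this step lies inside that span. For a next step computed alike expect the barrier at B3LYP-D3(BJ)/def2-SVP within 0.5 kcal/mol of its barrier at B3LYP/def2-SVP plus the class's median: it held in eight of ten or more of these steps. Taken as it is, this step's barrier at B3LYP/def2-SVP misses the one at B3LYP-D3(BJ)/def2-SVP by 0.9 kcal/mol; with the median added it reads 40.9 kcal/mol and misses by 0.1 kcal/mol: within the allowance. This step belongs to the 44 steps counted.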